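The bonds that have to break in `COC(=O)[C:1]1=[CH:3][C@@H:2]2[C@H](C)[C@H](SC)[C@H:7]1[O:9][C:4]2=O>>COC(=O)[C:1]1=[CH:7][C@@H](SC)[C@@H](C)[CH:2]=[CH:3]1.O=[C:4]=[O:9]` are C2-C4 and C7-O9, and no pair of atoms that stands unbonded on the left becomes bonded on the right. The step drawn here, read from left to right, is a retro-Diels-Alder loss of carbon dioxide from the bicyclic adduct of a 2-pyrone and an alkene. The reactant is a bridged bicycle with C2 and C7 as its two bridgeheads, each of which holds one hydrogen. Three bridges of two atoms each join these bridgeheads. The first consists of C3 and C1, which share the carbon-carbon double bond. The second consists of C4 and O9: C4 is the lactone carbonyl carbon, bonded to C2, and O9 is the ring oxygen, bonded to C7. The third consists of two unlabelled ring carbons. The one attached to C2 bears a methyl group, and the one attached to C7 bears a methylsulfanyl group through sulfur. The carbons C1, C3, C2, the two unlabelled carbons and C7 make up a six-membered carbocycle, and this ring stays intact in the product. At C1 sits the methyl ester group, attached through its carbonyl carbon, and C1 holds no hydrogen. C3 holds one hydrogen and lies between C1 and C2. C7 therefore has the ester-bearing C1 on one side and the sulfur-bearing carbon on the other, while C2 has C3 on one side and the methyl-bearing carbon on the other.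

With C2-C4 and C7-O9 broken, the unit of C4, O9 and the carbonyl oxygen leaves the ring as carbon dioxide, and O9-C4 rises to a double bond. In the carbocycle, C2-C3 rises to a double bond, C1-C7 rises to a double bond, and C3-C1 drops to a single bond. The remaining product is a cyclohexadiene whose two double bonds are joined through C3-C1, with the ester group still on C1, an inner carbon of the diene. The two unlabelled carbons are its saturated ring positions and keep their methyl and methylsulfanyl groups. No hydrogen moves: C2, C3 and C7 each hold one on both sides of the arrow. One molecule stands on the left and two on the right, and every atom of the reactant ends up in one of these two products. Counted from the minimum at the reactant end of the path, the energies are electronic, at B3LYP-D3(BJ)/def2-SVP in the gas phase; how far a bond has come is measured by the share made of its change in Wiberg bond order from end to end of the path. 30.4 kcal/mol up to the saddle point, -12.8 kcal/mol from end to end of the path. The saddle point in numbers: C2-C4 1.81 Å (bond order 0.56) and C7-O9 2.17 Å (bond order 0.26). 55%: so far, on the mean, the two breaking bonds have come at the saddle point; over 246 steps of the class, computed alike, the median is 54%, and the middle eight tenths run from 53% to 55%: this step lies at the upper edge of that span, within a point of its end. Of these steps the half with a reaction energy of -9.5 kcal/mol or under has its saddle points at a median of 54%, the other half at 54%: within a point of each other: in this class the two halves do not part; this step is of the more downhill half. Beside two other classes computed alike, from the most downhill on, each with its median reaction energy and the median of how far the bonds have come at its saddle points: 789 steps of the kind a 1,3-dipolar cycloaddition of a nitrile sulfide to an alkene: -35.1 kcal/mol, 27%; this step's own class, 246 steps: -9.5 kcal/mol, 54%; 78 steps of the kind a [2,3]-sigmatropic rearrangement of a propargylic sulfenate to an allenyl sulfoxide: +4.1 kcal/mol, 50%. Over the steps of this step's class the bond in C2-C4's place is the further along at the saddle point in 0 of every 100, the one in C7-O9's place in 100; in 0 the two are level or no call can be made; in this step C7-O9 is the further along. On a next step of this step's class allow for one point to either side of the class's median: eight of ten or more of its steps lie within that. At the more reliable ωB97M-V/def2-TZVP the median reaction energy for the 1,3-dipolar cycloaddition of a nitrile sulfide to an alkene would be about -45 kcal/mol in place of -35.1 kcal/mol. At ωB97M-V/def2-TZVP the median reaction energy for the [2,3]-sigmatropic rearrangement of a propargylic sulfenate to an allenyl sulfoxide would be about -4 kcal/mol in place of +4.1 kcal/mol, so over half of the steps counted for it are downhill, not uphill.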